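The question is what happens to the barrier and to the transition state of the addition `C[C:4](C)=[S+:6][O-:9].COC(=O)CC[C:7]#[CH:1]>>COC(=O)CC[C:7]1=[CH:1][O:9][S:6][C:4]1(C)C` when the (methoxycarbonyl)methyl group on the alkyne is exchanged for the methoxycarbonyloxy group, as in `C[C:4](C)=[S+:6][O-:9].COC(=O)OC[C:7]#[CH:1]>>COC(=O)OC[C:7]1=[CH:1][O:9][S:6][C:4]1(C)C`.

Two bonds have to be made, C4-C7 and O9-C1, and no pair of atoms comes apart. C4-S6 drops to a single bond, and the triple bond C7-C1 ends as a double bond. In the partner `C[C:4](C)=[S+:6][O-:9]`, C4 carries two methyl groups and is doubly bonded to S6, which carries O9. C7 and C1 are the two alkyne carbons, and C1 holds the terminal hydrogen. The new ring of `COC(=O)CC[C:7]1=[CH:1][O:9][S:6][C:4]1(C)C` has five atoms: C4, S6, O9, C1 and C7.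

Where does the exchange sit relative to these atoms? In both alkynes C7 carries a methylene group, and that methylene gains no bond. The exchanged group stands on this methylene, not on a reacting atom but on a neighbour of one. The sulfur partner and the hydrogen on C1 are identical in the two reactions. Does a group at that distance alter the barrier at all, and in which direction?

The level is ωB97M-V/def2-TZVP//B3LYP-D3(BJ)/def2-SVP in the gas phase, the energies are given in electronic energy and a barrier is counted from the separated molecules, unless something else is named. In the calculation, from the (methoxycarbonyl)methyl member to the methoxycarbonyloxy member the barrier in electronic energy above the separated molecules at ωB97M-V/def2-TZVP//B3LYP-D3(BJ)/def2-SVP in the gas phase goes down by 2.1 kcal/mol, from 24.7 kcal/mol to 22.6 kcal/mol.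

What do the two transition states look like? Bond orders are Wiberg bond orders in the IAO basis, at B3LYP-D3(BJ)/def2-SVP. The bond to ask about next is C4-C7, which ends on C7, the neighbour of the methylene. Its companion O9-C1 ends on C1, at the other end of the alkyne. How do these two bonds stand against each other in each member? In the optimised structures, C4-C7 and O9-C1 are about equally far along at the transition state of the (methoxycarbonyl)methyl member. Likewise, at the transition state of the methoxycarbonyloxy member, O9-C1 and C4-C7 are about equally far along.

Where on the path do these structures lie? Here the transition state is early in both members. Set side by side, the two members are about the same in the mean share of their change in bond order that the two forming bonds have made, the share of its change in bond order that C4-C7 has made, the share of its change in bond order that O9-C1 has made and the synchronicity, all at the transition state.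

That leaves the end of the step, where each product holds the finished ring and still carries its exchanged group on the methylene. How do the two reaction energies compare? Computed for both members, the reaction energy in electronic energy between the separate, relaxed molecules of the two sides at ωB97M-V/def2-TZVP//B3LYP-D3(BJ)/def2-SVP in the gas phase for the (methoxycarbonyl)methyl member, -46.4 kcal/mol, is higher than that for the methoxycarbonyloxy member, -51.1 kcal/mol.

And the barriers from the method that supplied the geometries? For these, the barrier in electronic energy above the separated molecules at B3LYP-D3(BJ)/def2-SVP in the gas phase for the (methoxycarbonyl)methyl member, 14.1 kcal/mol, is higher than that for the methoxycarbonyloxy member, 12.0 kcal/mol.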